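Which bonds change in the step `CCO[C:6](=[O:1])[CH2:5][Si:4](C)(C)C>>CCO[C:6]([O:1][Si:4](C)(C)C)=[CH2:5]`, and what barrier does that step have? Si4-O1 has to be made and Si4-C5 has to be broken, while C5-C6 rises to a double bond and C6-O1 drops to a single bond. The step drawn here, read from left to right, is a 1,3-shift of a silyl group from carbon to oxygen. The reactant, `CCO[C:6](=[O:1])[CH2:5][Si:4](C)(C)C`, is ethyl trimethylsilylacetate, an open-chain molecule with no ring and no formal charge. C6 is its carbonyl carbon: it has a double bond to O1, a single bond to the oxygen of the ethoxy group and a single bond to C5. C5 is a methylene carbon, bearing two hydrogens, and it links C6 to the silicon atom. Si4 bears three methyl groups and is bonded to C5. O1 is bonded to C6 alone. The four reacting atoms thus form the connected sequence Si4, C5, C6, O1, with silicon at one end and oxygen at the other. The ethoxy group stays on C6, and the three methyl groups stay on Si4. The product, `[CH2:5]=[C:6](OCC)[O:1][Si:4](C)(C)C`, is an isomer of the reactant and a silyl ketene acetal. What is new in it is the silicon-oxygen bond and the carbon-carbon double bond: C5 is now a methylene end, O1 now links C6 to the trimethylsilyl group, and C6 bears two oxygens. Gas phase, electronic energies, barriers from the reactant at its lowest located minimum; the geometries come from B3LYP-D3(BJ)/def2-SVP. Between M06-2X/def2-TZVP and ωB97M-V/def2-TZVP this step's barrier moves by -0.5 kcal/mol: from 36.8 kcal/mol to 36.3 kcal/mol. The 83 steps of its class computed alike show -0.6 kcal/mol in the median for that change, eight of ten between -0.9 kcal/mol and -0.4 kcal/mol: this step lies inside that span. For a next step of this class computed alike: add the class's median to the barrier at M06-2X/def2-TZVP and allow for 0.3 kcal/mol: in eight of ten or more of these steps the sum lay that near the barrier at ωB97M-V/def2-TZVP. For this step the sum is 36.2 kcal/mol and the barrier at ωB97M-V/def2-TZVP 36.3 kcal/mol: 0.1 kcal/mol apart, within the allowance; taken as it is, the barrier at M06-2X/def2-TZVP misses that at ωB97M-V/def2-TZVP by 0.5 kcal/mol; this step is one of the 83 steps counted.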